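What does the transition state of the step `COC/[C:3](C)=[S+:4]/[O-:6].FC(F)(F)[C:8]#[C:9]C(F)(F)F>>COC[C@@:3]1(C)[S:4][O:6][C:9](C(F)(F)F)=[C:8]1C(F)(F)F` look like, and what energy does it cost to reach it?

The first thought on seeing these structures would be that the sulfine and the alkyne should suit each other well. The step drawn here, read from left to right, is a 1,3-dipolar cycloaddition of a sulfine (a thiocarbonyl oxide) to an alkyne. Partner A is `COC/[C:3](C)=[S+:4]/[O-:6]`, which bears C3, S4 and O6, and partner B is `FC(F)(F)[C:8]#[C:9]C(F)(F)F`, which bears C8 and C9. C3 carries a methyl group and a methoxymethyl group and is double-bonded to S4, and S4 is bonded to O6. S4 bears a formal positive charge and O6 a formal negative one. C8 and C9 are joined by a triple bond, and each bears a trifluoromethyl group. The product has a five-membered ring of C3, S4, O6, C9 and C8. Two bonds form, C3-C8 and O6-C9. C3-S4 drops to a single bond, and C8-C9 is drawn as the double bond of the ring.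

The forecaster pictured the sulfine as an electron-rich dipole with C3 and O6 as its ends. The forecaster judged the alkyne to be depleted by its two trifluoromethyl groups. That pairing should ease the reaction, but the linear alkyne would still pay for bending at both ends. C3 with its methyl and methoxymethyl groups should also resist the incoming C8. The forecaster concluded with a single figure for the barrier above the complex that would balance these effects.

The forecaster reasoned that the carbon end of the sulfine should hold more of the nucleophilic orbital density than the oxygen end, a premise that is probably mistaken, since the oxygen is usually the nucleophilic end of a sulfine. On that premise, C3-C8 should be the more advanced contact, and O6-C9 should trail it. The forecaster argued that oxygen-carbon contacts should in any case be long at this stage. The forecaster assumed a shorter C3-C8 and a longer O6-C9 at the transition state. The ring closure should release appreciable energy as sigma bonds would take the place of pi bonds. The forecaster concluded that the transition state should be central.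

Now to the calculation, which locates a saddle point with a single imaginary frequency of 327i cm-1. The path runs in one stage. At the saddle point the reacting atoms form a ring of five atoms. On the carbon side the optimised structure has C3-C8 measuring 2.49 Å at the transition state. For this contact, the forecast of 2.15 Å for C3-C8 was 0.34 Å too short. On the oxygen side the structure shows O6-C9 measuring 1.95 Å. The forecast of 2.35 Å for O6-C9 was 0.40 Å too long. In the finished ring the same bonds have C3-C8 measuring 1.53 Å at the product end of the path and O6-C9 measuring 1.34 Å. The imaginary mode involves both contacts. Of the stretching of the two forming bonds in the imaginary mode, C3-C8 makes up 41%. Of the stretching of the two forming bonds in the imaginary mode, O6-C9 makes up 59%.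

The charges are IAO charges and the bond orders are of Wiberg's kind, in the IAO basis, at B3LYP-D3(BJ)/def2-SVP. How far have the bonds come at the saddle point? The new contacts stand at a bond order of 0.22 for C3-C8 at the transition state and a bond order of 0.38 for O6-C9. The bonds inside the partners show a bond order of 1.39 for C3-S4, a bond order of 2.40 for C8-C9 and a bond order of 1.11 for S4-O6. On the carbon side, C3-C8 has covered 22% of the way to its product bond order. On the oxygen side, O6-C9 has covered 33% of the way to its product bond order. The forecast that C3-C8 would be the more advanced contact does not hold: O6-C9 is ahead. The two forming bonds have made 28% of their change in bond order on average. As to the position of the saddle point on the path, the blind forecast that the transition state would be central does not hold: the saddle point is early.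

The orbitals of the two partners come next, and the calculation places them with the HOMO of partner A at -6.4 eV at B3LYP-D3(BJ)/def2-SVP and the LUMO of partner B at -1.3 eV at B3LYP-D3(BJ)/def2-SVP. The gap from the HOMO of partner B to the LUMO of partner A at B3LYP-D3(BJ)/def2-SVP, 7.7 eV, is larger than the gap from the HOMO of partner A to the LUMO of partner B at B3LYP-D3(BJ)/def2-SVP, 5.1 eV. Charge passes between the molecules on the way up. Partner A has given up 0.18 e of charge at the transition state, and partner B has taken up 0.18 e of charge at the transition state. At the oxygen end the path offers O6 with a charge of -0.81 e at the reactant end of the path and then O6 with a charge of -0.66 e at the transition state. Across from it stands C9 with a charge of 0.00 e at the reactant end of the path, and then C9 with a charge of 0.03 e at the transition state. The carbon end of the dipole has C3 with a charge of -0.21 e at the reactant end of the path and then C3 with a charge of -0.10 e at the transition state. The alkyne carbon facing it has C8 with a charge of -0.07 e at the reactant end of the path and then C8 with a charge of -0.19 e at the transition state.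

Now the energies. Unless something else is named, an energy here is an electronic energy at ωB97M-V/def2-TZVP on geometries from B3LYP-D3(BJ)/def2-SVP in the gas phase, and a barrier is counted from the complex of the two partners. Getting the partners into the geometry of the saddle point has a price. The electronic distortion energy of partner A at B3LYP-D3(BJ)/def2-SVP in the gas phase, 12.7 kcal/mol, is smaller than that of partner B, 14.5 kcal/mol. Next comes an electronic interaction energy of -23.2 kcal/mol between the two distorted partners at the transition state at B3LYP-D3(BJ)/def2-SVP in the gas phase. The step as a whole carries a reaction energy of -50.8 kcal/mol in electronic energy between the minima at the two ends of the path at ωB97M-V/def2-TZVP//B3LYP-D3(BJ)/def2-SVP in the gas phase. The height of the saddle point remains. With the saddle point and the minima on both sides kept as optimised at B3LYP-D3(BJ)/def2-SVP, the barrier in electronic energy above the complex of the two partners in the gas phase comes to 13.1 kcal/mol at B3LYP-D3(BJ)/def2-SVP, 13.7 kcal/mol at B3LYP-D3(BJ)/6-31G(d), 18.2 kcal/mol at B3LYP-D3(BJ)/def2-TZVP, 16.9 kcal/mol at ωB97X-D/6-311+G(d,p) and 19.2 kcal/mol at ωB97M-V/def2-TZVP. The blind forecast of 16.0 kcal/mol for the barrier in electronic energy above the complex of the two partners at ωB97M-V/def2-TZVP//B3LYP-D3(BJ)/def2-SVP in the gas phase was 3.2 kcal/mol too low.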